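The bonds to be made and broken in `N#C[C:11]1=[C:6](C#N)[C@@:3]2(C=O)[CH:5]=[CH:8][C@@H:9]1[CH2:4][CH2:2]2>>N#C[c:11]1[c:6](C#N)[c:3](C=O)[cH:5][cH:8][cH:9]1.[CH2:4]=[CH2:2]` come first: C3-C2 and C9-C4 break, and no two atoms that stand apart on the left join on the right.

The step drawn here, read from left to right, is a retro-Diels-Alder loss of an alkene from a bicyclooctadiene to an arene.

What is the molecule on the left? Its two bridgehead carbons are C3 and C9, linked by three bridges: C6 and C11, C5 and C8, C2 and C4. C6 and C11 are doubly bonded to each other, and each carries a cyano group. C5 and C8 are doubly bonded to each other, and each carries one hydrogen. C2 and C4 are methylene carbons joined by a single bond, C2 on C3 and C4 on C9.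

What sits on the two bridgehead carbons? C3 carries a formyl group, and C9 carries a hydrogen.

What stands on the right? There are two molecules. One is ethene, built from C2 and C4, and C4-C2 rises to a double bond. The other is the arene, with the formyl group on C3 and cyano groups on C6 and C11.

How are its ring bonds drawn on each side? C3-C6, C3-C5, C11-C9 and C9-C8 are single on the left, while C6-C11 and C8-C5 are double; on the right, all six are bonds of the benzene ring.

The comparison is of electronic energies in the gas phase; both levels are run on one set of geometries, from B3LYP-D3(BJ)/def2-SVP; each reaction energy is taken between the separate, relaxed molecules of the two sides.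

This step's reaction energy is 0.2 kcal/mol at M06-2X/def2-TZVP and 3.3 kcal/mol at ωB97M-V/def2-TZVP: the reaction energy shifts by +3.1 kcal/mol.

In this class, with 149 steps counted, the shift has a median of +3.3 kcal/mol, eight of ten from +2.9 kcal/mol to +3.8 kcal/mol; among those counted, this step lies inside that span.

As to a further step of the class, add 3.3 kcal/mol to the value at M06-2X/def2-TZVP, and the result estimates that step's reaction energy at ωB97M-V/def2-TZVP, give or take 0.5 kcal/mol, that span's farthest reach from its median; it is the shift's spread that the margin measures: how near either level comes to the true value is another matter.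

Worked on this step, 0.2 kcal/mol plus 3.3 kcal/mol makes 3.5 kcal/mol, against 3.3 kcal/mol at ωB97M-V/def2-TZVP, 0.2 kcal/mol away, inside the margin.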